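`[Pd+:5]<-1<-2([c:1]3c4c(cc(-c5ccncc5)c3)ccc(O)n4)(<-[P:2](c3c(cccc3)[P:3]1(C)C)(C)C)<-[CH2:4]=[CH2:6]2`

I begin with the organic partner: a quinoline ring, bound to Pd5 through C1. The carbon beside C1 is a fusion carbon, and it bears the ring nitrogen. A hydroxy group sits on the carbon beside that nitrogen, and a pyridine ring hangs from the carbocyclic ring. Here is the step: `[Pd+:5]<-1<-2([c:1]3c4c(cc(-c5ccncc5)c3)ccc(O)n4)(<-[P:2](c3c(cccc3)[P:3]1(C)C)(C)C)<-[CH2:4]=[CH2:6]2>>[Pd+:5]1<-2<-3(<-[c:1]4([cH]2c(cc2ccc(O)nc24)-c2ccncc2)[CH2:4][CH2:6]1)<-[P:2](c1ccccc1[P:3]3(C)C)(C)C`

The step is the shift of an aryl carbon from cationic palladium to a bound alkene. I look at the rest of the metal's surroundings. At the start Pd5 bears bis(dimethylphosphino)benzene. P2 and P3 each carry methyl groups and make a five-membered ring with Pd5 and the benzene carbons. An ethene unit, C4-C6, sits side-on on Pd5. Behind both geometries and energies stands a neural network potential named OrbMol v2. I mark the atoms that move. In the drawing C1-C4 forms while Pd5-C4 breaks and Pd5-C1 loosens; C4-C6 drops to a single bond, and Pd5-C6 goes from dative to single. The whole is a cation with one charge, taken without a counterion.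

The drawing leaves me some questions. What stands across from each carbon? At the start C1 stands across Pd5 from P3, at the end C6 from P2; forms with the ligands rearranged were not examined. Must the alkene turn before it reacts? The alkene starts in the plane of the other ligands, so no turn from an upright form is in the barrier. Does the ring leave the metal entirely? At the end the ring that moved is held side-on by Pd5, through C1 and a neighbouring carbon, drawn as two arrows.

Now I follow the shape. How does the new bond form? C1-C4 is 2.70 Å at the outset, 2.02 Å at the top and 1.52 Å at the finish. What happens to the old bonds? At the outset Pd5-C1 is 2.07 Å, at the top 2.14 Å. Pd5-C4 goes from 2.33 Å through 2.32 Å at the top to 2.72 Å. What about the alkene carbons? C6-C4 is 1.36 Å at the outset, 1.43 Å at the top and 1.52 Å at the finish. Pd5-C6 moves from 2.11 Å at the top to 2.07 Å at the finish. And the phosphorus atoms? Pd5-P3 passes from 2.33 Å through 2.26 Å at the top to 2.22 Å. Pd5-P2 measures 2.30 Å at the top, against 2.25 Å at the outset and 2.36 Å at the finish.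

OrbMol v2 approximates ωB97M-V/def2-TZVPD; a small network trained at this level on like steps corrected the electronic energies. Now I turn to the energies. The scale is gas-phase electronic energy, from the starting minimum. The path crosses a saddle point 9.3 kcal/mol above the start. The barrier is that of a single initial conformer. The end lies 16.4 kcal/mol below the start. That leaves a return barrier of 25.7 kcal/mol. Only this step of the cycle was calculated.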